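The bonds we have to talk about carry their labels in the reaction on the board: `COC[C:4]([CH+][CH:6]=[CH2:9])=[CH2:7]>>COC[C:4]1=C[CH+:6][CH2:9][CH2:7]1`. C9-C7 forms. C9-C6 drops to a single bond, C4-C7 drops to a single bond, and the bond from C4 to the neighbouring CH rises to a double bond. The methoxymethyl group stays on C4 throughout. As drawn, the product holds a five-membered ring.

As drawn, from left to right, this step is a 4 pi electrocyclic ring closure of a pentadienyl cation.

So we ask: how high is the barrier to closing C9-C7? And when we say "the barrier" of this one saddle point, which number do we mean? How far apart do the candidates stand?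

Let us fix our terms first. Unless something else is named, an energy here is an electronic energy at ωB97M-V/def2-TZVP on geometries from B3LYP-D3(BJ)/def2-SVP in the gas phase, and a barrier is counted from the reactant at its lowest located minimum. On that footing the calculation gives a barrier of 7.8 kcal/mol in electronic energy above the reactant at its lowest located minimum at ωB97M-V/def2-TZVP//B3LYP-D3(BJ)/def2-SVP in the gas phase.

Now we walk through the kinds of energy at the same saddle point. With the zero-point energy in, we reach a barrier of 7.1 kcal/mol in electronic energy with zero-point energy above the reactant at its lowest located minimum at ωB97M-V/def2-TZVP//B3LYP-D3(BJ)/def2-SVP in the gas phase. Turning to enthalpy, we write down a barrier of 6.6 kcal/mol in enthalpy above the reactant at its lowest located minimum at ωB97M-V/def2-TZVP//B3LYP-D3(BJ)/def2-SVP in the gas phase.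

By the free energy of activation we mean the difference in free energy between the saddle point and the reactant, the quantity that a rate expression takes into its exponent. For our closure that quantity comes to a barrier of 7.7 kcal/mol in free energy (harmonic, 1 atm) above the reactant at its lowest located minimum at ωB97M-V/def2-TZVP//B3LYP-D3(BJ)/def2-SVP in the gas phase. The low modes get their own treatment in a barrier of 7.8 kcal/mol in free energy (low modes after Grimme, 1 atm) above the reactant at its lowest located minimum at ωB97M-V/def2-TZVP//B3LYP-D3(BJ)/def2-SVP in the gas phase. Moving the standard state, we put up a barrier of 7.7 kcal/mol in free energy (harmonic, 1 M) above the reactant at its lowest located minimum at ωB97M-V/def2-TZVP//B3LYP-D3(BJ)/def2-SVP in the gas phase and a barrier of 7.8 kcal/mol in free energy (low modes after Grimme, 1 M) above the reactant at its lowest located minimum at ωB97M-V/def2-TZVP//B3LYP-D3(BJ)/def2-SVP in the gas phase.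

Next we keep the geometries and swap the method used for the energies. With the saddle point and the minima on both sides kept as optimised at B3LYP-D3(BJ)/def2-SVP, the barrier in electronic energy above the reactant at its lowest located minimum in the gas phase comes to 9.9 kcal/mol at B3LYP-D3(BJ)/def2-SVP, 9.3 kcal/mol at M06-2X/6-311+G(d,p), 9.2 kcal/mol at ωB97X-D/def2-SVP, 9.1 kcal/mol at ωB97X-D/def2-TZVP and 7.8 kcal/mol at ωB97M-V/def2-TZVP. Now we take each of these against the level that made the geometries. We begin with the first: going from B3LYP-D3(BJ)/def2-SVP to M06-2X/6-311+G(d,p)//B3LYP-D3(BJ)/def2-SVP, in electronic energy in the gas phase, moves the barrier, counted from the reactant at its lowest located minimum, by 0.6 kcal/mol, which counts as about the same. Then, on the board beneath it, going from B3LYP-D3(BJ)/def2-SVP to ωB97X-D/def2-SVP//B3LYP-D3(BJ)/def2-SVP, in electronic energy in the gas phase, moves the barrier, counted from the reactant at its lowest located minimum, by 0.7 kcal/mol, which counts as about the same. And in the last line of this column, going from B3LYP-D3(BJ)/def2-SVP to ωB97X-D/def2-TZVP//B3LYP-D3(BJ)/def2-SVP, in electronic energy in the gas phase, moves the barrier, counted from the reactant at its lowest located minimum, by 0.8 kcal/mol, which counts as about the same.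

Where does the step lead? For the closure as a whole we note a -32.4 kcal/mol reaction energy in electronic energy between the minima at the two ends of the path at B3LYP-D3(BJ)/def2-SVP in the gas phase, and beside it a -36.2 kcal/mol reaction energy in electronic energy between the minima at the two ends of the path at ωB97M-V/def2-TZVP//B3LYP-D3(BJ)/def2-SVP in the gas phase.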